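Which groups sit on or next to the reacting atoms of `O=[N+]([O-])c1ccc([N:8]=[N+:1]=[N-:4])cc1.NC(=O)[CH:5]=[CH2:9]>>NC(=O)[C@@H:5]1[N:4]=[N:1][N:8](c2ccc([N+](=O)[O-])cc2)[CH2:9]1`? On the left stand two molecules. N8 is one end of a chain of three nitrogens, N8, N1 and N4, and it carries a benzene ring with a nitro group at the position opposite N8. N1 bears a formal positive charge and N4 a formal negative one. The partner is acrylamide: C9 is a methylene end with two hydrogens, and C5 carries one hydrogen and the amide group, whose carbonyl carbon is bonded directly to C5. A double bond joins C9 and C5.

As drawn, from left to right, this step is a 1,3-dipolar cycloaddition of an azide to an alkene.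

What stands on the right? It is one molecule, a triazoline: a five-membered ring in which N4, N1, N8, C9 and C5 stand in that order, with C5 bonded back to N4. The double bond of this ring lies between N4 and N1, and N1 and N4 bear no formal charge.

Which bonds are new? Two bonds form, N8-C9 and N4-C5. N8, the nitrogen with the benzene ring, bonds to the methylene end; N4, the terminal nitrogen of the chain, bonds to the carbon with the amide group.

Which bonds are gone? No atom leaves its partner. C9-C5 drops to a single bond, and N8-N1 drops to a single bond.

What does the drawing add at C5? In the product C5 is a stereocentre, and one configuration is drawn.

Electronic energies in the gas phase are used throughout; by reaction energy is meant the difference between the separate, relaxed molecules of the two sides; the geometries come from B3LYP-D3(BJ)/def2-SVP and stay the same at both levels.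

At M06-2X/def2-TZVP this step's reaction energy is -31.1 kcal/mol; at ωB97M-V/def2-TZVP it is -33.8 kcal/mol; the shift is -2.7 kcal/mol.

In this class, with 636 steps counted, the median shift is -3.4 kcal/mol, with eight of ten between -4.0 kcal/mol and -2.8 kcal/mol; this step is among those counted and lies over that span.

For a further step of this class, its reaction energy at M06-2X/def2-TZVP less 3.4 kcal/mol stands for the one at ωB97M-V/def2-TZVP, give or take 0.6 kcal/mol, as far as that span reaches from the median; the margin tells how well the one level can stand in for the other in this class, not how accurate either is.

This step by the rule: -31.1 kcal/mol less 3.4 kcal/mol comes to -34.5 kcal/mol; at ωB97M-V/def2-TZVP the calculation gives -33.8 kcal/mol, 0.7 kcal/mol away, outside the margin.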